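`Cl[C:1]1=[CH:2][CH:4]=[CH:7]C1.Fc1ccc([CH:9]=[O:3])cc1`

Six atoms make up the ring in which the bonds change: C1, C2, C4, C7, C9 and O3. The reaction that closes this ring is `Cl[C:1]1=[CH:2][CH:4]=[CH:7]C1.Fc1ccc([CH:9]=[O:3])cc1>>Fc1ccc([C@@H:9]2[C@H:7]3C[C@:1](Cl)([CH:2]=[CH:4]3)[O:3]2)cc1`. The step drawn here, read from left to right, is a hetero-Diels-Alder reaction of a diene with a heterodienophile. Partner A is `Cl[C:1]1=[CH:2][CH:4]=[CH:7]C1`, which bears C1, C2, C4 and C7, and partner B is `[O:3]=[CH:9]c1ccc(F)cc1`, which bears O3 and C9.

Take the drawing atom by atom. In partner A, C1 carries the chlorine and is double-bonded to C2, C4 is double-bonded to C7, and a methylene group links C7 back to C1, closing a five-membered ring. In partner B, C9 carries one hydrogen and the fluorine-bearing benzene ring, and is double-bonded to O3. The product has C7 joined to C9 and C1 joined to O3. Two bonds form, then: C7-C9 and C1-O3. C4-C2 rises to a double bond. C7-C4 drops to a single bond, C2-C1 drops to a single bond, and C9-O3 drops to a single bond.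

That drawing leaves several things to establish. Does the path pass through an intermediate? How long are the new contacts at the transition state, and how much bond do those lengths represent? Which partner gives up electrons? What does the shape cost, and how high is the summit?

The path comes next. The path has a single stage, and its saddle point is the endo one. How long are the new contacts there? The optimised structure has 1.96 Å for C7-C9 and 2.02 Å for C1-O3 at the transition state. In the product, the ring closes with C7-C9 measuring 1.58 Å at the product end of the path and C1-O3 measuring 1.45 Å.

How much bond do those distances represent? Bond orders are Wiberg bond orders in the IAO basis and charges are IAO charges, at B3LYP-D3(BJ)/def2-SVP. The bond order of C1-O3 at the transition state, 0.35, is smaller than that of C7-C9, 0.52. C7-C9 stands at 55% of its change in bond order at the transition state, and C1-O3 stands at 39% of its change in bond order. Where between the two ends does that leave the structure? The two forming bonds have made 47% of their change in bond order on average, and this is a central transition state.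

And the bonds already present in the ring? Within partner A, the saddle point carries C4-C2 with a bond order of 1.50 at the transition state, C7-C4 with a bond order of 1.30 and C2-C1 with a bond order of 1.34. Partner B has C9-O3 with a bond order of 1.36.

Which way does charge move between the partners? In the calculation, partner A has given up 0.27 e of charge at the transition state, and partner B has taken up 0.27 e of charge at the transition state.

How high is the summit? Unless something else is named, barriers are counted from the separated molecules and given in free energy (low modes after Grimme, 1 M), in the gas phase, at ωB97M-V/def2-TZVP//B3LYP-D3(BJ)/def2-SVP. The calculation puts the step at a barrier of 34.2 kcal/mol at ωB97M-V/def2-TZVP//B3LYP-D3(BJ)/def2-SVP in the gas phase, in free energy (low modes after Grimme, 1 M), above the separated molecules.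

What does it cost to bend each partner into shape? The electronic distortion energy of partner B at B3LYP-D3(BJ)/def2-SVP in the gas phase, 15.6 kcal/mol, is smaller than that of partner A, 24.1 kcal/mol. Set against those costs is the attraction between the bent partners: the 24.1 kcal/mol of electronic energy to distort partner A, the 15.6 kcal/mol of electronic energy to distort partner B and the electronic interaction energy of -22.0 kcal/mol between them add up to the barrier of 17.7 kcal/mol in electronic energy above the separated molecules at B3LYP-D3(BJ)/def2-SVP in the gas phase.

Where does the step end? It closes with a 6.9 kcal/mol reaction energy at ωB97M-V/def2-TZVP//B3LYP-D3(BJ)/def2-SVP in the gas phase, in free energy (low modes after Grimme, 1 M), between the separate, relaxed molecules of the two sides.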